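Student: When somebody quotes the barrier of this cycloaddition, which number is meant?

Tutor: Start with the drawing, `C[C:7]#[N+:8][CH2-:5].CC(=O)[C:9]#[CH:1]>>CC(=O)[C:9]1=[CH:1][C:7](C)=[N:8][CH2:5]1`. In `[CH2-:5][N+:8]#[C:7]C` the methylene end C5 carries the formal negative charge, N8 next to it the positive one, and C7 bears a methyl group. In `[CH:1]#[C:9]C(C)=O` the acetyl group sits on C9, while C1 is the terminal carbon with its hydrogen. C7-C1 forms and C5-C9 forms, so a ring closes, and the product `CC(=O)C1=CC(C)=NC1` is a five-membered ring with the acetyl group on the ring double bond.

A forecaster who saw only these structures expected a reactive pair. The forecaster reasoned that the charge-separated three-atom unit is high in energy, and that the methyl group on C7 does not steady it well. It reasoned that the ketone next to the triple bond should make the alkyne a willing partner for the filled level of the ylide. From this the barrier was expected to be small. The forecaster argued that two new single bonds replace weaker pi bonding and that the high-energy dipole is used up, so the reaction energy should be strongly negative.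

Now a convention is needed: unless something else is named, an energy here is an electronic energy at ωB97M-V/def2-TZVP on geometries from B3LYP-D3(BJ)/def2-SVP in the gas phase, and a barrier is counted from the separated molecules. Counted that way, the calculation finds a barrier in electronic energy above the separated molecules at ωB97M-V/def2-TZVP//B3LYP-D3(BJ)/def2-SVP in the gas phase that comes to 1.2 kcal/mol. On this point, the blind forecast of 5.0 kcal/mol for the barrier in electronic energy above the separated molecules at ωB97M-V/def2-TZVP//B3LYP-D3(BJ)/def2-SVP in the gas phase was 3.8 kcal/mol too high. For the whole step there is a reaction energy of -101.7 kcal/mol in electronic energy between the separate, relaxed molecules of the two sides at ωB97M-V/def2-TZVP//B3LYP-D3(BJ)/def2-SVP in the gas phase. The blind forecast of -80.0 kcal/mol for the reaction energy in electronic energy between the separate, relaxed molecules of the two sides at ωB97M-V/def2-TZVP//B3LYP-D3(BJ)/def2-SVP in the gas phase was 21.7 kcal/mol too high.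

Next, change the kind of energy. Zero-point energy is the vibrational energy that a molecule keeps even in its ground vibrational state. With it included, the saddle point shows a barrier in electronic energy with zero-point energy above the separated molecules at ωB97M-V/def2-TZVP//B3LYP-D3(BJ)/def2-SVP in the gas phase that comes to 2.1 kcal/mol. The enthalpy version is a barrier in enthalpy above the separated molecules at ωB97M-V/def2-TZVP//B3LYP-D3(BJ)/def2-SVP in the gas phase that comes to 1.8 kcal/mol. The step to free energy is another matter: going from electronic energy to free energy (harmonic, 1 atm) at B3LYP-D3(BJ)/def2-SVP in the gas phase raises the barrier, counted from the separated molecules, by 12.2 kcal/mol. The same saddle point then has a barrier in free energy (harmonic, 1 atm) above the separated molecules at ωB97M-V/def2-TZVP//B3LYP-D3(BJ)/def2-SVP in the gas phase that comes to 13.4 kcal/mol. Treating the low modes after Grimme leads to a barrier in free energy (low modes after Grimme, 1 atm) above the separated molecules at ωB97M-V/def2-TZVP//B3LYP-D3(BJ)/def2-SVP in the gas phase that comes to 14.3 kcal/mol. Changing the standard state as well leaves a barrier in free energy (low modes after Grimme, 1 M) above the separated molecules at ωB97M-V/def2-TZVP//B3LYP-D3(BJ)/def2-SVP in the gas phase that comes to 12.4 kcal/mol.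

Finally, ask from where you count. The two molecules form a complex on their way in, and from there the climb is a barrier in electronic energy above the complex of the two partners at ωB97M-V/def2-TZVP//B3LYP-D3(BJ)/def2-SVP in the gas phase that comes to 5.0 kcal/mol. In free energy from that same zero, one finds a barrier in free energy (low modes after Grimme, 1 M) above the complex of the two partners at ωB97M-V/def2-TZVP//B3LYP-D3(BJ)/def2-SVP in the gas phase that comes to 6.3 kcal/mol.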